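`CC[C@:6]1(c2c(F)c(F)c(F)c(F)c2F)[CH2:9][C:7](=O)[O:1]1`

An ethyl group and a pentafluorophenyl group sit on C6, one corner of a four-membered ring of C6, C9, C7 and O1, and the reaction as drawn is `CC[C@:6]1(c2c(F)c(F)c(F)c(F)c2F)[CH2:9][C:7](=O)[O:1]1>>CC[C:6](c1c(F)c(F)c(F)c(F)c1F)=[CH2:9].O=[C:7]=[O:1]`. The step drawn here, read from left to right, is a loss of carbon dioxide from a beta-lactone ([2+2] cycloreversion to an alkene). The left side is one neutral molecule, `CC[C@:6]1(c2c(F)c(F)c(F)c(F)c2F)[CH2:9][C:7](=O)[O:1]1`. In this beta-lactone, C6 is a stereocentre with one defined configuration and carries no hydrogen, C9 is a methylene carbon, and C7 is the carbonyl carbon, whose unlabelled carbonyl oxygen lies outside the ring. O1 is the ring oxygen, and it joins C7 to C6. The right side is two neutral molecules. One is the alkene `[CH2:9]=[C:6](CC)c1c(F)c(F)c(F)c(F)c1F`, with C9 as its terminal methylene end and C6 as its substituted end. The other is carbon dioxide, `O=[C:7]=[O:1]`, whose central carbon is C7 and whose oxygens are O1 and the former carbonyl oxygen. Two bonds of the ring break, and they lie opposite each other: C9-C7, between the methylene carbon and the carbonyl carbon, and C6-O1, between the substituted carbon and the ring oxygen. As drawn, C9-C6 rises to a double bond and becomes the carbon-carbon double bond of the alkene. O1-C7 also rises to a double bond and stands beside the carbonyl group in carbon dioxide. In the alkene, C6 is no longer a stereocentre. Throughout this class one molecule becomes two; energies, geometries and harmonic frequencies alike come from B3LYP-D3(BJ)/def2-SVP, gas phase; a reaction energy here is the product side's energy less the reactant side's, taken between the separate, relaxed molecules of the two sides; free energies are for ideal gases at 298.15 K, each species at 1 atm. The electronic reaction energy of this step, -9.5 kcal/mol, becomes -23.8 kcal/mol in free energy: the correction amounts to -14.3 kcal/mol. By itself the entropy term is -12.7 kcal/mol: each of the two products has translation and rotation of its own, where the one reactant had a single share; beside the entropy term stands -1.6 kcal/mol of zero-point energy and thermal enthalpy. Class aside, over 8,144 computed steps in which one molecule becomes two, none larger than 24 non-hydrogen atoms, around a median of -15.1 kcal/mol, four in five of the corrections lie from -17.1 kcal/mol to -13.3 kcal/mol; without a class to go by, the estimate is the electronic reaction energy less 15.1 kcal/mol, give or take 2.0 kcal/mol. The margin is too narrow for some kinds of splitting, though, which take off about 18 kcal/mol. Set apart as this class, 172 counted steps show a median correction of -13.4 kcal/mol, with -14.3 kcal/mol to -13.1 kcal/mol for four in five; the step told here stands at the lower end of that range. On a further step of the class the estimate of the reaction energy in free energy is its electronic reaction energy less 13.4 kcal/mol, give or take 0.9 kcal/mol (how far that range reaches from its median); both margins are on the correction between the two kinds of energy, neither on the level's own error. This step by the coarser rule: -24.6 kcal/mol, against -23.8 kcal/mol from the calculation, a gap of 0.8 kcal/mol, inside that rule's margin of 2.0 kcal/mol. By the class's rule the estimate is -9.5 kcal/mol less 13.4 kcal/mol, or -22.9 kcal/mol: a gap of 0.9 kcal/mol to the computed -23.8 kcal/mol, inside that rule's margin of 0.9 kcal/mol; the nearer estimate is the coarser one.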